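Look at the drawing and ask what sits on each reacting atom: `CC(=O)[C:7]#[N+:9][S-:3].C[C:6](C)=[N:8]CC#N>>CC(=O)[C:7]1=[N:9][S:3][N:8](CC#N)[C:6]1(C)C`. C7 carries an acetyl group, and its neighbour N9 is bonded to the sulfur S3 at the end of the chain. C6 carries two methyl groups, and N8 carries a cyanomethyl group. As drawn, from left to right, this step is a 1,3-dipolar cycloaddition of a nitrile sulfide to an imine. This way round is one of two ways in which these two partners could add; calculation alone does not settle which way such partners take in an experiment. What does each molecule bring? The left partner is neutral overall, with a formal plus charge on N9 and a formal minus charge on S3, and a triple bond joins C7 and N9. The right partner has no formal charges, and a double bond joins C6 and N8. What is new on the product side? C7-C6 forms, and S3-N8 forms, each a new bond between the two partners. Which bonds are gone? None outright: C7-N9 drops to a double bond, and C6-N8 drops to a single bond. The product is one molecule with no formal charges, and its five-membered ring has two carbons, two nitrogens and one sulfur. What does N8 carry there? It has three single bonds, to C6, to S3 and to the cyanomethyl carbon. One set of geometries, optimised at B3LYP-D3(BJ)/def2-SVP, serves both levels; reaction energies are differences between the separate, relaxed molecules of the two sides; the energies are electronic, in the gas phase. This step's reaction energy is -36.3 kcal/mol at M06-2X/def2-TZVP and -41.6 kcal/mol at ωB97M-V/def2-TZVP; the shift is -5.3 kcal/mol. Over 69 counted steps of this class, the shift has its median at -4.5 kcal/mol; -5.3 kcal/mol to -3.7 kcal/mol holds eight of ten; this step is not among those counted; it lies at the lower end of that span. For a further step in this class, the estimate of the reaction energy at ωB97M-V/def2-TZVP is the value at M06-2X/def2-TZVP less 4.5 kcal/mol, give or take 0.8 kcal/mol, that span's farthest reach from its median; that margin is on the change of level alone. Applied to this step, the rule turns -36.3 kcal/mol into -40.8 kcal/mol (less 4.5 kcal/mol); the calculation at ωB97M-V/def2-TZVP has -41.6 kcal/mol; the difference, 0.8 kcal/mol, is inside the margin.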